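The bonds that have to be made in `Clc1ccccc1[C:1]#[N+:3][O-:2].C[C:4]#[C:6]C=O>>C[c:4]1[c:1](-c2ccccc2Cl)[n:3][o:2][c:6]1C=O` are C1-C4 and O2-C6. As drawn, from left to right, this step is a 1,3-dipolar cycloaddition of a nitrile oxide to an alkyne. On the left stands the nitrile oxide: C1 is triple-bonded to N3, N3 carries the formal positive charge and is bonded to O2, and O2 carries the formal negative charge. C1 also bears a benzene ring with a chlorine atom on the ring carbon next to the point of attachment. Its partner is an alkyne of four carbons whose triple bond runs between C4 and C6. C4 bears a methyl group and C6 bears an aldehyde group. On the right stands a single molecule, an isoxazole. Its five-membered ring runs from O2 to N3, C1, C4 and C6 and back to O2; C1, N3 and O2 come from the nitrile oxide, and C4 and C6 come from the alkyne. The new bond C1-C4 joins the nitrile carbon to the methyl-bearing alkyne carbon, and the new bond O2-C6 joins the oxygen to the aldehyde-bearing alkyne carbon. No connection between two atoms is gone on the product side. C1-N3 and C4-C6 are drawn as triple bonds on the left and are ring bonds on the right, each a double bond in a Kekulé drawing of the ring. The formal charges at N3 and O2 are absent from the product. The energies are electronic, in the gas phase; reaction energies are differences between the separate, relaxed molecules of the two sides; both levels are run on one set of geometries, from B3LYP-D3(BJ)/def2-SVP. This step's reaction energy is -77.9 kcal/mol at M06-2X/def2-TZVP and -83.5 kcal/mol at ωB97M-V/def2-TZVP, a shift of -5.6 kcal/mol. Among the 373 steps counted for this class, the shift has its median at -4.8 kcal/mol; -5.6 kcal/mol to -4.0 kcal/mol holds eight of ten; this step is among those counted and lies at the lower end of that span. Given a further step of the class, the class's rule gives that step's reaction energy at ωB97M-V/def2-TZVP as the one at M06-2X/def2-TZVP less 4.8 kcal/mol, with a margin of 0.8 kcal/mol (how far that span reaches from its median); the margin tells how well the one level can stand in for the other in this class, not how accurate either is. For this step the rule yields -77.9 kcal/mol less 4.8 kcal/mol, that is -82.7 kcal/mol, where ωB97M-V/def2-TZVP gives -83.5 kcal/mol, a gap of 0.8 kcal/mol, inside the margin; if the 4.8 kcal/mol is left out, the gap comes to 5.6 kcal/mol.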